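`C=[C:5]=[O:9].C[CH:6]=[C:7]=O`

Let us start at the board with the bonds. Two new bonds have to form, C6-C5 and C7-O9. Nothing breaks outright: C6-C7 drops to a single bond, and C5-O9 drops to a single bond.

We draw the two molecules side by side. The unsubstituted ketene `C=[C:5]=[O:9]` brings C5 and O9, and the methyl-bearing molecule `C[CH:6]=[C:7]=O` brings C6 and C7. C5 and C7 are the central carbons of their molecules, each standing between a carbon and an oxygen. Each molecule gives up one of its two adjacent double bonds. C5 keeps its double bond to the methylene end, C7 keeps its double bond to the other oxygen, and C6 keeps its methyl group. The atoms C5, O9, C7 and C6 close a four-membered ring in `C=C1OC(=O)[C@@H]1C`.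

The step drawn here, read from left to right, is a [2+2] cycloaddition of two ketenes to a 4-alkylidene beta-lactone (the diketene type).

The drawing gives us the connectivity and stops there. The calculation locates the saddle point and the minima on both sides at B3LYP-D3(BJ)/def2-SVP, and each other level we quote is a single point on those geometries. How high does the saddle point stand above the two separated molecules? How far does that number differ from one level to the next? And what does the reaction energy come to at each of them?

Unless something else is named, an energy here is an electronic energy at B3LYP-D3(BJ)/def2-SVP in the gas phase, and a barrier is counted from the separated molecules.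

We take the shifts before the barriers themselves, and we begin with the two levels that change only the basis set. Going from B3LYP-D3(BJ)/def2-SVP to B3LYP-D3(BJ)/6-31G(d)//B3LYP-D3(BJ)/def2-SVP, in electronic energy in the gas phase, lowers the barrier, counted from the separated molecules, by 1.6 kcal/mol. Now the second basis set. Going from B3LYP-D3(BJ)/def2-SVP to B3LYP-D3(BJ)/def2-TZVP//B3LYP-D3(BJ)/def2-SVP, in electronic energy in the gas phase, raises the barrier, counted from the separated molecules, by 1.1 kcal/mol. Next we change the functional as well as the basis set. Going from B3LYP-D3(BJ)/def2-SVP to ωB97M-V/def2-TZVP//B3LYP-D3(BJ)/def2-SVP, in electronic energy in the gas phase, moves the barrier, counted from the separated molecules, by 0.5 kcal/mol, which counts as about the same.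

With the shifts on the board, we write the barriers themselves beside them, in the order in which we took the levels, and one further level closes the row. On the geometries optimised at B3LYP-D3(BJ)/def2-SVP, the saddle point's and those of the minima on both sides, the barrier in electronic energy above the separated molecules in the gas phase comes to 19.1 kcal/mol at B3LYP-D3(BJ)/def2-SVP, 17.5 kcal/mol at B3LYP-D3(BJ)/6-31G(d), 20.2 kcal/mol at B3LYP-D3(BJ)/def2-TZVP, 19.6 kcal/mol at ωB97M-V/def2-TZVP and 20.1 kcal/mol at ωB97X-D/6-311+G(d,p).

We turn now to the two sides of the arrow and leave the saddle point out of it. For the geometry's own level, the calculation arrives at a reaction energy in electronic energy between the separate, relaxed molecules of the two sides at B3LYP-D3(BJ)/def2-SVP in the gas phase that comes to -29.0 kcal/mol. The two levels that change the basis set come next. The first of them gives a reaction energy in electronic energy between the separate, relaxed molecules of the two sides at B3LYP-D3(BJ)/6-31G(d)//B3LYP-D3(BJ)/def2-SVP in the gas phase that comes to -30.8 kcal/mol. The second gives a reaction energy in electronic energy between the separate, relaxed molecules of the two sides at B3LYP-D3(BJ)/def2-TZVP//B3LYP-D3(BJ)/def2-SVP in the gas phase that comes to -22.9 kcal/mol. The level we took up at the end of the shifts gives a reaction energy in electronic energy between the separate, relaxed molecules of the two sides at ωB97M-V/def2-TZVP//B3LYP-D3(BJ)/def2-SVP in the gas phase that comes to -29.1 kcal/mol. And the level that closed the row of barriers gives a reaction energy in electronic energy between the separate, relaxed molecules of the two sides at ωB97X-D/6-311+G(d,p)//B3LYP-D3(BJ)/def2-SVP in the gas phase that comes to -28.2 kcal/mol.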